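Bonds to make and break in `c1cncc([C@H:5]2O[CH2:6][CH:1]=[CH:2]2)c1>>c1cncc(-[c:5]2o[cH:6][cH:1][cH:2]2)c1.[H][H]`: H5-H6 forms, H5-C5 breaks, C6-H6 breaks. The step drawn here, read from left to right, is a loss of dihydrogen from a five-membered ring (a 1,4-elimination across the ring).

The reactant, `[CH:1]1=[CH:2][C@@H:5](c2cccnc2)O[CH2:6]1`, is a dihydrofuran: a five-membered ring built from one oxygen and the four carbons C5, C6, C1 and C2. Going round the ring, the oxygen is bonded to C5 and C6, C6 to C1, C1 to C2, and C2 back to C5. The one double bond of the ring joins C1 and C2, and each of these two carbons bears one hydrogen. C5 and C6 are the saturated ring carbons, and both are bonded to the oxygen. C5 is a stereocentre with four different substituents: the ring oxygen, C2, H5 and a pyridine ring. That pyridine ring is attached through a carbon separated from its nitrogen by one further carbon, and none of its bonds changes in this step. C6 has two hydrogens, H6 and a second one with no label, and the second one stays on C6. H5 and H6 therefore start on the two carbons bonded to the oxygen, and both carbon-oxygen bonds of the ring stay in place.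

Three ring bonds change their order. C5-C2 rises to a double bond, C1-C6 rises to a double bond, and C2-C1 drops to a single bond. The new ring compound is `c1cncc(-[c:5]2[cH:2][cH:1][cH:6]o2)c1`, a furan with the pyridine ring on C5, and the other product is `[H][H]`. C5 now bears no hydrogen and is no stereocentre any more, while C6, C1 and C2 bear one hydrogen each.

Electronic energies in the gas phase, barriers from the reactant at its lowest located minimum; both levels on geometries from B3LYP-D3(BJ)/def2-SVP. 48.4 kcal/mol at B3LYP-D3(BJ)/def2-SVP, 49.9 kcal/mol at B3LYP-D3(BJ)/def2-TZVP: this step's barrier moves by +1.5 kcal/mol between the two. Eight of ten of the 149 steps of its class computed alike show a move between +0.3 kcal/mol and +1.7 kcal/mol, with a median of +0.9 kcal/mol: this step lies inside that span. Add the class's median to a barrier at B3LYP-D3(BJ)/def2-SVP: in eight of ten or more of these steps the sum lay within 0.8 kcal/mol of the barrier at B3LYP-D3(BJ)/def2-TZVP; on a next step of the class allow for as much. Tried on this step: 49.3 kcal/mol expected, 49.9 kcal/mol found at B3LYP-D3(BJ)/def2-TZVP: off by 0.6 kcal/mol, inside the allowance.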